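`COc1ccc([C:1]#[N+:6][CH2-:9])cc1.FC(F)(F)[CH:3]=[CH2:7]`

The para-methoxyphenyl group sits on C1 of `COc1ccc([C:1]#[N+:6][CH2-:9])cc1`, a nitrile ylide whose reacting chain runs from C1 through N6 to C9. N6 bears a formal positive charge, and C9, a methylene carbon, bears a formal negative charge. The partner, `FC(F)(F)[CH:3]=[CH2:7]`, is an alkene with a trifluoromethyl group and one hydrogen on C3, while C7 is a methylene end. The reaction as drawn is `COc1ccc([C:1]#[N+:6][CH2-:9])cc1.FC(F)(F)[CH:3]=[CH2:7]>>COc1ccc([C:1]2=[N:6][CH2:9][C@H:3](C(F)(F)F)[CH2:7]2)cc1`. The step drawn here, read from left to right, is a 1,3-dipolar cycloaddition of a nitrile ylide to an alkene.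

The product, `COc1ccc([C:1]2=[N:6][CH2:9][C@H:3](C(F)(F)F)[CH2:7]2)cc1`, is one molecule that holds every atom of both reactants, with a five-membered ring made of C1, N6, C9, C3 and C7. Two bonds form. C1-C7 joins the aryl-bearing end of the ylide to the methylene end of the alkene, and C9-C3 joins the methylene end of the ylide to the carbon that carries the trifluoromethyl group. The alkene double bond C7-C3 drops to a single bond. The triple bond between carbon and nitrogen in the ylide appears in the ring as a double bond, and the formal charges of the ylide are gone from the drawing of the product. In the ring, C7 and C9 are both methylene carbons, and C3 is a stereocentre, drawn with one defined configuration.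

Reaction energies are differences between the separate, relaxed molecules of the two sides; one set of geometries, optimised at B3LYP-D3(BJ)/def2-SVP, serves both levels; electronic energies in the gas phase are used throughout. At M06-2X/def2-TZVP this step's reaction energy is -78.2 kcal/mol; at ωB97M-V/def2-TZVP it is -81.6 kcal/mol; that is a shift of -3.4 kcal/mol. In this class, with 262 steps counted, the same change of level shifts the reaction energy by -3.8 kcal/mol in the median, by -4.3 kcal/mol to -3.4 kcal/mol in eight of ten; among those counted, this step lies at the upper end of that span. Given a further step of the class, take 3.8 kcal/mol off its reaction energy at M06-2X/def2-TZVP to estimate the one at ωB97M-V/def2-TZVP, give or take 0.5 kcal/mol, as far as that span reaches from the median; that margin is on the change of level alone. Applied to this step, the rule turns -78.2 kcal/mol into -82.0 kcal/mol (less 3.8 kcal/mol); the calculation at ωB97M-V/def2-TZVP has -81.6 kcal/mol; the two values lie 0.4 kcal/mol apart, inside the margin.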